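In `CC=[C:1]=[O:7].C[C:3](F)=[C:9]=O>>C/C=[C:1]1/[O:7][C:9](=O)[C@:3]1(C)F` two bonds have to be made, C3-C1 and C9-O7, and two bonds already present have to go from double to single, C3-C9 and C1-O7. As drawn, from left to right, this step is a [2+2] cycloaddition of two ketenes to a 4-alkylidene beta-lactone (the diketene type).

The left-hand partner is a ketene. In it C1 is the central carbon of the cumulated chain and O7 is the oxygen at one end of that chain. At the other end stands a carbon that carries one hydrogen and one methyl group. The right-hand partner is also a ketene. Its central carbon is C9, whose oxygen carries no label and takes part in neither new bond. Its terminal carbon is C3, which bears a methyl group and a fluorine atom and carries no hydrogen.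

Each partner brings two of the reacting atoms: C1 and O7 from the left-hand ketene, C3 and C9 from the right-hand one. The new bond C3-C1 joins the two carbons that carry or adjoin the substituents, and the new bond C9-O7 joins the central carbon of the right-hand ketene to the oxygen of the left-hand one. The atoms C1, O7, C9 and C3 then close a four-membered ring in the product, made up of one oxygen and three carbons.

C3-C9 drops to a single bond. The unlabelled oxygen remains on C9 as a carbonyl oxygen outside the ring, and C9 is bonded to O7 and C3 within it. C1-O7 drops to a single bond, and O7 stands as the ring oxygen between C1 and C9. C1 retains its double bond to the carbon bearing the methyl group and one hydrogen, and that double bond now lies outside the ring. C3 ends with four substituents, namely C1, C9, the methyl group and the fluorine atom, and is drawn as a stereocentre. O7 carries no group beyond the bonds named here, and C9 carries only its carbonyl oxygen beyond them.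

How far a bond has come means the share that it has made of its change in Wiberg bond order between the path's two ends; energies are electronic, at B3LYP-D3(BJ)/def2-SVP, in the gas phase, counted from the complex of the two partners. The barrier comes to 19.7 kcal/mol, the reaction energy to -36.1 kcal/mol. The saddle point has C3-C1 at 2.02 Å (bond order 0.37) and C9-O7 at 2.24 Å (bond order 0.16). At the saddle point the two forming bonds have come 27% of their way on the mean; its class, 251 steps computed alike, has a median of 33%, with eight of ten from 26% to 44%: this step lies at the lower edge of that span, within a point of its end. Up to a reaction energy of -30.8 kcal/mol, their median, these steps make up the more downhill half, with saddle points at a median of 28%; the other half at 39%: in this class the bonds have come less far at the saddle points of the more downhill steps; this step is of the more downhill half. Three classes, computed alike and ordered by their median reaction energies, each with that median and, behind it, the median of how far the bonds have come at its saddle points: an allylboration of an aldehyde, 67 steps: -36.4 kcal/mol, 38%; this step's class, 251 steps: -30.8 kcal/mol, 33%; a [2+2] cycloreversion of a cyclobutanone to a ketene and an alkene, 32 steps: +22.7 kcal/mol, 52%. In 97 of every 100 steps of this step's class the bond that stands in C3-C1's place is further along at the saddle point than the one in C9-O7's, in 0 the other way round; in 3 the two are level or no call can be made; in this step C3-C1 is the further along. On a next step of this step's class allow for 11 points to either side of the class's median: eight of ten or more of its steps lie within that; less far the more downhill that next step is.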